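`CC[B:9](CC)[C@@H:4]1[CH:6]=[CH:2][C:7](OC)=[CH:5]1`

A diethylboryl group sits on C4, the one saturated carbon of a five-membered carbon ring. The ring neighbours of C4 are C6 and C5. C6 is double-bonded to C2, C5 is double-bonded to C7, and C7 carries a methoxy group. The reaction as drawn is `CC[B:9](CC)[C@@H:4]1[CH:6]=[CH:2][C:7](OC)=[CH:5]1>>CC[B:9](CC)[C@H:6]1[CH:4]=[CH:5][C:7](OC)=[CH:2]1`. B9-C6 forms and B9-C4 breaks in this step, while C4-C5 and C2-C7 each rise to a double bond and C6-C2 and C7-C5 each drop to a single bond.

As drawn, from left to right, this step is a [1,5]-sigmatropic shift of a boryl group around a cyclopentadiene ring.

The two sides of this step are mirror images of one molecule, which a drawing without stereo marks does not show: the step is degenerate.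

The forecaster reasoned that the two ends would differ only in the sense of the stereocentre. It concluded that neither direction would have a thermodynamic driving force. The forecaster thought that the empty p orbital on boron would interact strongly with the ring pi system at the transition state. It pictured a bridged structure with boron above C4 and C6. It judged the two ethyl groups to leave boron a reasonably good acceptor. The forecaster reasoned that the methoxy group would stabilise the bridged structure. The forecaster judged the height of the barrier from these points.

Now the energies. Here the level is ωB97M-V/def2-TZVP//B3LYP-D3(BJ)/def2-SVP in the gas phase, energies are told in electronic energy and a barrier is measured from the reactant at its lowest located minimum, save where something else is named. The calculation arrives at a barrier that comes to 8.5 kcal/mol in electronic energy above the reactant at its lowest located minimum at ωB97M-V/def2-TZVP//B3LYP-D3(BJ)/def2-SVP in the gas phase. The blind forecast of 12.0 kcal/mol for the barrier in electronic energy above the reactant at its lowest located minimum at ωB97M-V/def2-TZVP//B3LYP-D3(BJ)/def2-SVP in the gas phase proved 3.5 kcal/mol too high.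

The minimum at the reactant end of the path offers a second starting point. Counted from there, the saddle point has a barrier that comes to 6.9 kcal/mol in electronic energy above the minimum at the reactant end of the path at ωB97M-V/def2-TZVP//B3LYP-D3(BJ)/def2-SVP in the gas phase.

The geometries can also stay as they are while the energy method changes. Side by side, the barrier in electronic energy above the reactant at its lowest located minimum in the gas phase, always with the saddle point and the minima on both sides as optimised at B3LYP-D3(BJ)/def2-SVP, comes to 8.4 kcal/mol at B3LYP-D3(BJ)/def2-SVP, 6.2 kcal/mol at PBE0-D3(BJ)/def2-SVP, 6.9 kcal/mol at PBE0-D3(BJ)/def2-TZVP, 8.7 kcal/mol at ωB97X-D/def2-TZVP and 8.5 kcal/mol at ωB97M-V/def2-TZVP. The shifts against the level of the geometries come next. Set against B3LYP-D3(BJ)/def2-SVP, PBE0-D3(BJ)/def2-SVP//B3LYP-D3(BJ)/def2-SVP lowers the barrier, counted from the reactant at its lowest located minimum, by 2.2 kcal/mol; both barriers are in electronic energy in the gas phase. In the same comparison, set against B3LYP-D3(BJ)/def2-SVP, PBE0-D3(BJ)/def2-TZVP//B3LYP-D3(BJ)/def2-SVP lowers the barrier, counted from the reactant at its lowest located minimum, by 1.5 kcal/mol; both barriers are in electronic energy in the gas phase. Last in this series, set against B3LYP-D3(BJ)/def2-SVP, ωB97X-D/def2-TZVP//B3LYP-D3(BJ)/def2-SVP moves the barrier, counted from the reactant at its lowest located minimum, by 0.3 kcal/mol: the two values count as about the same; both barriers are in electronic energy in the gas phase.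

A change of medium comes after that. At B3LYP-D3(BJ)/def2-SVP, in electronic energy, a conductor-like polarizable continuum model of acetonitrile in place of the gas phase moves the barrier, counted from the reactant at its lowest located minimum, by 0.3 kcal/mol: the two values count as about the same. Beside it, at B3LYP-D3(BJ)/def2-SVP, in electronic energy, the SMD (solvation model based on density) continuum model of acetonitrile in place of the gas phase moves the barrier, counted from the reactant at its lowest located minimum, by 0.2 kcal/mol: the two values count as about the same. For the other solvent, at B3LYP-D3(BJ)/def2-SVP, in electronic energy, a conductor-like polarizable continuum model of toluene in place of the gas phase moves the barrier, counted from the reactant at its lowest located minimum, by 0.2 kcal/mol: the two values count as about the same. With its second model, at B3LYP-D3(BJ)/def2-SVP, in electronic energy, the SMD (solvation model based on density) continuum model of toluene in place of the gas phase moves the barrier, counted from the reactant at its lowest located minimum, by 0.1 kcal/mol: the two values count as about the same.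

That leaves the place where the step leads. The step ends on a reaction energy that comes to 0.0 kcal/mol in electronic energy between the reactant and the product, each at its lowest located minimum at ωB97M-V/def2-TZVP//B3LYP-D3(BJ)/def2-SVP in the gas phase. The blind forecast of 0.0 kcal/mol for the reaction energy in electronic energy between the reactant and the product, each at its lowest located minimum at ωB97M-V/def2-TZVP//B3LYP-D3(BJ)/def2-SVP in the gas phase proved exactly right, which counts as a hit. The path shows a reaction energy that comes to 2.2 kcal/mol in electronic energy between the minima at the two ends of the path at ωB97M-V/def2-TZVP//B3LYP-D3(BJ)/def2-SVP in the gas phase. The path also carries a reaction energy that comes to 1.7 kcal/mol in electronic energy between the minima at the two ends of the path at B3LYP-D3(BJ)/def2-SVP in the gas phase.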